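`COC(=O)[C:7]1=[C:1](C(F)F)[CH2:9][C:4](=[O:2])[CH2:5]1`

The reactant is a five-membered ring. The ketone carbon C4 carries O2 and has the methylene carbons C9 and C5 as its two ring neighbours. C9 is attached to C1, which bears the difluoromethyl group, and C5 is attached to C7, which bears the methyl ester group. C1 and C7 share the ring double bond. The step as drawn is `COC(=O)[C:7]1=[C:1](C(F)F)[CH2:9][C:4](=[O:2])[CH2:5]1>>COC(=O)[C:7]([C:1](C(F)F)=[CH2:9])=[CH2:5].[C-:4]#[O+:2]`. The step drawn here, read from left to right, is a cheletropic loss of carbon monoxide from a cyclic ketone to a diene. C9-C4 and C5-C4 break, C9-C1 and C7-C5 each rise to a double bond, and C1-C7 drops to a single bond.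

The forecaster reasoned that the loss would be demanding because two carbon-carbon sigma bonds would have to stretch at once. The ester group on C7 should lower the barrier through conjugation with the second double bond of the diene. The forecaster reasoned that the reaction would trade two sigma bonds for a pi bond and the strong triple bond of carbon monoxide. It reasoned that a stable ketone would be surrendered, so the step should stay uphill on electronic energy alone.

For the energies, the level is ωB97M-V/def2-TZVP//B3LYP-D3(BJ)/def2-SVP in the gas phase and the energies are given in electronic energy, unless something else is named; a barrier is counted from the reactant at its lowest located minimum. In the calculation, the climb to the saddle point comes to a 56.8 kcal/mol barrier in electronic energy above the reactant at its lowest located minimum at ωB97M-V/def2-TZVP//B3LYP-D3(BJ)/def2-SVP in the gas phase. The blind forecast of 47.0 kcal/mol for the barrier in electronic energy above the reactant at its lowest located minimum at ωB97M-V/def2-TZVP//B3LYP-D3(BJ)/def2-SVP in the gas phase came out 9.8 kcal/mol too low. The minimum at the reactant end of the path is a starting point of its own, and the count from there gives a 56.8 kcal/mol barrier in electronic energy above the minimum at the reactant end of the path at ωB97M-V/def2-TZVP//B3LYP-D3(BJ)/def2-SVP in the gas phase.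

The same geometries can be taken to other levels, and the barrier in electronic energy above the reactant at its lowest located minimum in the gas phase, always with the saddle point and the minima on both sides as optimised at B3LYP-D3(BJ)/def2-SVP, comes to 55.3 kcal/mol at B3LYP-D3(BJ)/def2-SVP, 53.9 kcal/mol at M06-2X/6-311+G(d,p), 55.4 kcal/mol at M06-2X/6-31G(d), 60.2 kcal/mol at ωB97X-D/def2-TZVP and 56.8 kcal/mol at ωB97M-V/def2-TZVP. Each of three levels can then be set against the level of the geometries. Taking the first of these, in electronic energy in the gas phase, the change from B3LYP-D3(BJ)/def2-SVP to M06-2X/6-311+G(d,p)//B3LYP-D3(BJ)/def2-SVP lowers the barrier, counted from the reactant at its lowest located minimum, by 1.4 kcal/mol. For the second, in electronic energy in the gas phase, the change from B3LYP-D3(BJ)/def2-SVP to M06-2X/6-31G(d)//B3LYP-D3(BJ)/def2-SVP moves the barrier, counted from the reactant at its lowest located minimum, by 0.1 kcal/mol, which counts as about the same. For the third, in electronic energy in the gas phase, the change from B3LYP-D3(BJ)/def2-SVP to ωB97X-D/def2-TZVP//B3LYP-D3(BJ)/def2-SVP raises the barrier, counted from the reactant at its lowest located minimum, by 4.9 kcal/mol.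

The step leads on to the diene and carbon monoxide. The step has a reaction energy of 25.2 kcal/mol in electronic energy between the minima at the two ends of the path at ωB97M-V/def2-TZVP//B3LYP-D3(BJ)/def2-SVP in the gas phase. The path has a reaction energy of 30.6 kcal/mol in electronic energy between the minima at the two ends of the path at B3LYP-D3(BJ)/def2-SVP in the gas phase. The products show a reaction energy of 27.2 kcal/mol in electronic energy between the separate, relaxed molecules of the two sides at ωB97M-V/def2-TZVP//B3LYP-D3(BJ)/def2-SVP in the gas phase. The blind forecast of 18.0 kcal/mol for the reaction energy in electronic energy between the separate, relaxed molecules of the two sides at ωB97M-V/def2-TZVP//B3LYP-D3(BJ)/def2-SVP in the gas phase came out 9.2 kcal/mol too low.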